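I look at the drawing before anything else: `CCC(=O)[C:3](=[CH2:4])[CH2:2][S@@:9](C)=[O:5]>>CCC(=O)[C:3]([CH2:4][O:5][S:9]C)=[CH2:2]`. C3 carries the ketone carbonyl, with an ethyl group beyond it. C3 also holds the methylene end C4 by a double bond. C2 is a methylene group joining C3 to the sulfur S9. S9 bears a methyl group and the oxygen O5.

Now the bonds. C4-O5 forms. C2-S9 breaks. C3-C2 rises to a double bond. C4-C3 drops to a single bond. S9-O5 drops to a single bond. The reacting atoms form a ring of five atoms at the transition state.

The step drawn here, read from left to right, is a [2,3]-sigmatropic rearrangement of an allylic sulfoxide or selenoxide (the Mislow-Evans type).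

What can be foreseen from the structures alone? I take the reasoning of a forecaster who saw no calculation. The forecaster pictured one cyclic transition state with no radical or ionic intermediate. The forecaster thought the carbonyl would make C4 the electrophilic end for O5. It expected the acyl group to weaken the C2-S9 bond as well. It expected a barrier a little below that of an unactivated allyl sulfoxide. The forecaster reasoned that the ketone stays conjugated with a double bond on both sides. It argued that the preference between sulfoxide and sulfenate ester should govern the reaction energy. It expected the sulfenate ester to be the less stable partner, so the step should run uphill.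

Now I commit to a height. Barriers are counted from the reactant at its lowest located minimum; unless something else is named they are given in electronic energy, in the gas phase, at ωB97M-V/def2-TZVP//B3LYP-D3(BJ)/def2-SVP. I begin with the bare electronic energy, and the calculation gives a barrier in electronic energy above the reactant at its lowest located minimum at ωB97M-V/def2-TZVP//B3LYP-D3(BJ)/def2-SVP in the gas phase that comes to 26.3 kcal/mol. The blind forecast of 21.0 kcal/mol for the barrier in electronic energy above the reactant at its lowest located minimum at ωB97M-V/def2-TZVP//B3LYP-D3(BJ)/def2-SVP in the gas phase came out 5.3 kcal/mol too low.

I go through the other kinds of energy one at a time. Zero-point energy is my next stop, and there I have a barrier in electronic energy with zero-point energy above the reactant at its lowest located minimum at ωB97M-V/def2-TZVP//B3LYP-D3(BJ)/def2-SVP in the gas phase that comes to 25.4 kcal/mol. Then I write down a barrier in enthalpy above the reactant at its lowest located minimum at ωB97M-V/def2-TZVP//B3LYP-D3(BJ)/def2-SVP in the gas phase that comes to 25.2 kcal/mol. I move on and reach a barrier in free energy (harmonic, 1 atm) above the reactant at its lowest located minimum at ωB97M-V/def2-TZVP//B3LYP-D3(BJ)/def2-SVP in the gas phase that comes to 25.7 kcal/mol. The low modes get their own treatment, which brings me to a barrier in free energy (low modes after Grimme, 1 atm) above the reactant at its lowest located minimum at ωB97M-V/def2-TZVP//B3LYP-D3(BJ)/def2-SVP in the gas phase that comes to 25.6 kcal/mol.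

One choice remains. The standard state of a free energy for dissolved species is the fixed concentration at which each species is reckoned. With that choice I note a barrier in free energy (harmonic, 1 M) above the reactant at its lowest located minimum at ωB97M-V/def2-TZVP//B3LYP-D3(BJ)/def2-SVP in the gas phase that comes to 25.7 kcal/mol. The low-mode treatment on the same footing leaves me with a barrier in free energy (low modes after Grimme, 1 M) above the reactant at its lowest located minimum at ωB97M-V/def2-TZVP//B3LYP-D3(BJ)/def2-SVP in the gas phase that comes to 25.6 kcal/mol.

Where does the step lead? The step has a reaction energy of 3.7 kcal/mol in electronic energy between the minima at the two ends of the path at ωB97M-V/def2-TZVP//B3LYP-D3(BJ)/def2-SVP in the gas phase. I also get a reaction energy of -8.0 kcal/mol in electronic energy between the minima at the two ends of the path at B3LYP-D3(BJ)/def2-SVP in the gas phase. Next comes a reaction energy of 4.1 kcal/mol in electronic energy between the separate, relaxed molecules of the two sides at ωB97M-V/def2-TZVP//B3LYP-D3(BJ)/def2-SVP in the gas phase. The blind forecast of 5.0 kcal/mol for the reaction energy in electronic energy between the separate, relaxed molecules of the two sides at ωB97M-V/def2-TZVP//B3LYP-D3(BJ)/def2-SVP in the gas phase came out 0.9 kcal/mol too high, which counts as a hit.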